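What does it cost to turn the left side of this reaction into the right side: `FC(F)(F)c1cc(cc(c1)COC[C@H](c1ccccc1)[N:9](Cc1nc(n[nH]1)O)CCC[CH2:2][Br:8])C(F)(F)F>>c1c(cccc1)[C@@H](COCc1cc(cc(c1)C(F)(F)F)C(F)(F)F)[N+:9]1(Cc2nc(O)n[nH]2)[CH2:2]CCC1.[Br-:8]`?

The drawing shows a displacement of bromide by an amine of the same chain, which closes a ring.

Which bonds have to change? Two do: N9-C2 forms and C2-Br8 breaks. On the right, bromine stands apart as bromide with a negative charge, and N9 carries a formal positive charge.

What sits on the reacting atoms? In the reactant, N9 bears three carbon groups: a methylene linked to a hydroxy-substituted triazole ring, the four-carbon chain, and a stereocentre. That stereocentre holds a phenyl ring and a side arm ending in an aryl ring with two trifluoromethyl groups. C2 is the methylene end of the chain, with bromine on it, and three methylene groups separate it from N9. The new ring counts five atoms, one nitrogen and four carbons.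

How long is the bond to bromine on the left? Bromine sits on C2 with a C2-Br8 separation of 1.95 Å at the path's start.

What do the two bonds measure at the transition state? The calculation has lengths of 1.99 Å for N9-C2 and 2.55 Å for C2-Br8 in the transition state. The new ring, once closed, has an N9-C2 separation of 1.54 Å at the product end of the path.

What do the electrons shared in each bond say? Here, the Wiberg bond orders were computed with GFN2-xTB. The ring-closing contact carries a bond order of 0.36 for N9-C2 in the transition state, beside a bond order of 0.51 for C2-Br8.

How high, then, is the climb? Here, barriers start from the starting minimum, as gas-phase free energy (Grimme's treatment of low modes, 1 atm and 298 K), unless said otherwise. Both geometries and energies were computed with OrbMol v2, which is a neural network potential. The step faces a 29.6 kcal/mol barrier. The path was traced from a single starting conformer.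

And where does the step finish? For the ring and bromide on the right, the calculation shows a 10.5 kcal/mol reaction energy between the path's two minima, with the products together as an ion pair. The potential was built to copy ωB97M-V with def2-TZVPD. The reaction energy is uphill only because nothing solvates the ions in the gas phase: in a polar solvent such a ring closure runs downhill, to the ammonium salt.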